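I begin with what the forecaster had. It had the structures, the bonds that change, the level and the medium. It had no number of the calculation. Here is the step as drawn: `Fc1ccc([C:2]#[N+:7][O-:6])cc1.CCO[C:5]#[CH:9]>>CCO[c:5]1[c:2](-c2ccc(F)cc2)[n:7][o:6][cH:9]1`. As drawn, from left to right, this step is a 1,3-dipolar cycloaddition of a nitrile oxide to an alkyne. Partner A is `[O-:6][N+:7]#[C:2]c1ccc(F)cc1`, which bears C2, O6 and N7, and partner B is `[CH:9]#[C:5]OCC`, which bears C5 and C9. I read the drawing. The ethoxy group stands on C5 and the fluorophenyl group on C2. C2-C5 forms and O6-C9 forms, so a ring closes. That ring holds C2, N7, O6, C9 and C5, five atoms.

The forecaster reasoned that the ethoxy group would feed electron density into the triple bond. It expected that density to land mostly on C9, and it expected C5 to be the electrophilic end. It thought of C2 as the electrophilic end of the nitrile oxide and of O6 as the nucleophilic end. The forecaster concluded that C2 with C5 and O6 with C9 would be a mismatched pairing. It expected a barrier above that of a well-matched addition of this family. It expected the distortion of the two linear partners and the entropy lost on tightening to supply that barrier. It guessed a value for each forming bond at the saddle point. The forecaster judged that both distances would be short of van der Waals contact and far from final bond lengths. The forecaster judged that the ring would be only beginning to take shape. It expected a transition state in the central region of the path.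

Now I turn to the calculation. The path runs in one stage. The saddle point has a single imaginary frequency of 439i cm-1. Of the stretching of the two forming bonds in the imaginary mode, C2-C5 makes up 67%.

I take the carbon-carbon bond. The optimised structure has C2-C5 at 2.23 Å at the transition state. The forecast of 2.20 Å for C2-C5 proved 0.03 Å too short, which counts as a hit. I go to the other forming bond. The same structure has O6-C9 at 2.33 Å. The forecast of 2.35 Å for O6-C9 proved 0.02 Å too long, which counts as a hit. For scale, the finished ring has C2-C5 at 1.44 Å at the product end of the path and O6-C9 at 1.35 Å.

How far have the bonds come? By bond order is meant the Wiberg bond order in the IAO basis, by charge the IAO charge, at B3LYP-D3(BJ)/def2-SVP. At the saddle point I read a bond order of 0.26 for C2-C5 at the transition state and a bond order of 0.21 for O6-C9. Among the bonds already drawn, the calculation has a bond order of 1.43 for N7-O6, a bond order of 2.07 for C2-N7 and a bond order of 2.48 for C5-C9. C2-C5 has made 22% of its change in bond order, and O6-C9 has made 18% of its change in bond order. I commit to one figure for the pair. On average the two forming bonds stand at 20% of their change in bond order. The blind forecast that the transition state would be central does not hold: this is an early transition state.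

Now the energy. Energies are given in free energy (low modes after Grimme, 1 M) at ωB97M-V/def2-TZVP//B3LYP-D3(BJ)/def2-SVP in the gas phase and a barrier is counted from the complex of the two partners, unless something else is named. I begin with the price of distorting each partner. The electronic distortion energy of partner A at B3LYP-D3(BJ)/def2-SVP in the gas phase, 17.3 kcal/mol, is larger than that of partner B, 7.9 kcal/mol. Against those costs stands an electronic interaction energy of -13.7 kcal/mol between the two distorted partners at the transition state at B3LYP-D3(BJ)/def2-SVP in the gas phase. Over the whole step I read a reaction energy of -74.0 kcal/mol at ωB97M-V/def2-TZVP//B3LYP-D3(BJ)/def2-SVP in the gas phase, in free energy (low modes after Grimme, 1 M), between the minima at the two ends of the path. Last comes the height of the barrier. I go through the levels one by one. On the geometries optimised at B3LYP-D3(BJ)/def2-SVP, the saddle point's and those of the minima on both sides, the barrier in free energy (low modes after Grimme, 1 M) above the complex of the two partners in the gas phase comes to 19.4 kcal/mol at B3LYP-D3(BJ)/def2-SVP, 25.0 kcal/mol at M06-2X/6-311+G(d,p), 22.8 kcal/mol at M06-2X/6-31G(d), 20.4 kcal/mol at PBE0-D3(BJ)/def2-TZVP and 22.5 kcal/mol at ωB97M-V/def2-TZVP. The blind forecast of 20.0 kcal/mol for the barrier in free energy (low modes after Grimme, 1 M) above the complex of the two partners at ωB97M-V/def2-TZVP//B3LYP-D3(BJ)/def2-SVP in the gas phase proved 2.5 kcal/mol too low.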